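Let us read the drawing before anything else. The reactant is `CC(C)CNC=C=O`, with labels `C[CH:4](C)[CH2:3][NH:9][CH:1]=[C:6]=[O:8]`. C4 carries two methyl groups and one hydrogen, and it is bonded to the methylene carbon C3. C3 is bonded to N9, which bears a hydrogen. N9 is bonded to C1, and C1 is doubly bonded to C6, which in turn is doubly bonded to O8. The product is `C[CH:4](C)/[C:6]([O-:8])=[CH:1]\[NH+:9]=[CH2:3]`. There C4 with its two methyl groups sits on C6, O8 carries a formal negative charge, and N9 carries a formal positive charge and is doubly bonded to a terminal methylene, C3. So the bond C4-C6 forms, the bond C4-C3 breaks, C3-N9 rises to a double bond, and C6-O8 drops to a single bond.

What would one say from these drawings alone? The forecaster reasoned that a saturated carbon has nothing to bridge with while it migrates, so the barrier should be very high. The forecaster judged the charge-separated product to be much less stable than the neutral reactant, so the transition state was expected to be late. The forecaster pictured C4 leaving C3 as an incipient carbanion, and it reasoned that C6 would accept the group only once C4 had detached. Cleavage was therefore expected to run ahead of bond making. The path was expected to show two stages over a single saddle point, one of cleavage and one of capture.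

Now we walk the path, and we need our conventions on the board. For energies: unless something else is named, an energy here is an electronic energy at B3LYP-D3(BJ)/def2-SVP in the gas phase, and a barrier is counted from the minimum at the reactant end of the path. For bonding: by bond order is meant the Wiberg bond order in the IAO basis, by charge the IAO charge.

Where is the top, and how does C4 stand between its two partners there? We look at both distances from C4 at once: 48% into the stretch of the path in which the bonds change, the electronic energy at B3LYP-D3(BJ)/def2-SVP in the gas phase stands at 56.1 kcal/mol above the minimum at the reactant end of the path; C4-C6 is 2.14 Å long (bond order 0.40), C4-C3 is 2.24 Å long (0.38). As the height of the climb we write down a barrier of 56.1 kcal/mol in electronic energy above the minimum at the reactant end of the path at B3LYP-D3(BJ)/def2-SVP in the gas phase. Single points on the same geometries yield a barrier of 61.5 kcal/mol in electronic energy above the minimum at the reactant end of the path at ωB97M-V/def2-TZVP//B3LYP-D3(BJ)/def2-SVP in the gas phase. On the height, the blind forecast of 52.0 kcal/mol for the barrier in electronic energy above the minimum at the reactant end of the path at B3LYP-D3(BJ)/def2-SVP in the gas phase lies 4.1 kcal/mol under the calculated value.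

The place of the saddle point along the bond changes comes next. The blind forecast that the transition state would be late does not hold: judged by how far the bond changes have come, the transition state is central.

What about the sequence of the two bonds at C4? C4-C3 reaches half of its change at 40% of the stretch of the path in which the bonds change, and C4-C6 reaches half of its change at 53% of that stretch. The blind forecast that C4-C3 would change before C4-C6 along the path has the numbers leaning in its favour: they put C4-C3 ahead, though not by enough on every measure for a firm call.

As for the shape of the path, the forecast that the path would run in two stages does not hold: the path runs in one stage.

Let us finish at the product end and ask where C4 has settled and what energy remains: 98% into the stretch of the path in which the bonds change, the electronic energy at B3LYP-D3(BJ)/def2-SVP in the gas phase stands at 31.3 kcal/mol above the minimum at the reactant end of the path; C4-C6 is 1.68 Å long (bond order 0.87), C4-C3 is 2.68 Å long (0.03).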